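Take the step as drawn, `[CH:9]#[N+:8][CH2-:4].C[C:2]#[C:6]c1ccc(F)cc1>>C[C:2]1=[C:6](c2ccc(F)cc2)[CH:9]=[N:8][CH2:4]1`, and begin with what sits on its reacting atoms. The step drawn here, read from left to right, is a 1,3-dipolar cycloaddition of a nitrile ylide to an alkyne. What do you see in the ylide? It is a chain of three heavy atoms: C9 carries one hydrogen and a triple bond to N8, N8 carries the formal positive charge, and C4 is a methylene end with the formal negative charge. And its partner? The alkyne has a methyl group on C2 and a para-fluorophenyl group on C6, and these two carbons share a triple bond. What stands on the right? One neutral molecule with a five-membered ring. Which bonds are new? Two bonds form: C9-C6 joins the hydrogen-bearing end of the ylide to the carbon with the para-fluorophenyl group, and C4-C2 joins the methylene end to the carbon with the methyl group. Which bonds are gone? As drawn, no bond breaks, and the change lies in bond multiplicity. C6-C2 is a double bond in the product. The carbon-nitrogen triple bond of the ylide stands as a double bond in the ring. Reaction energies are differences between the separate, relaxed molecules of the two sides; the two levels differ in how the energy is computed, not in the structures: the geometries are those of B3LYP-D3(BJ)/def2-SVP; the comparison is of electronic energies in the gas phase. This step's reaction energy reads -89.1 kcal/mol at B3LYP-D3(BJ)/def2-SVP and -93.0 kcal/mol at ωB97M-V/def2-TZVP; the shift is -3.9 kcal/mol. In this class, with 296 steps counted, the median shift is -2.9 kcal/mol, with eight of ten between -4.5 kcal/mol and -2.2 kcal/mol; this step is among those counted and lies inside that span. With a further step of this class in hand, take 2.9 kcal/mol off its reaction energy at B3LYP-D3(BJ)/def2-SVP to estimate the one at ωB97M-V/def2-TZVP, give or take 1.6 kcal/mol, as far as that span reaches from the median; what the margin covers is the shift's spread among the counted steps, not the error of either level. Worked on this step, -89.1 kcal/mol less 2.9 kcal/mol makes -92.0 kcal/mol, against -93.0 kcal/mol at ωB97M-V/def2-TZVP; the two values lie 1.0 kcal/mol apart, inside the margin.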